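Student: When someone quotes "the barrier" for a ring closure like this one, which number do they mean?

Tutor: Start with the bonds to be made and broken in `N#C[C-:8]([N+:2](c1ccccc1)=[CH2:4])[C:3](C1OCCO1)=[O:9]>>N#C[C:8]1=[C:3](C2OCCO2)[O:9][CH2:4][N:2]1c1ccccc1`. C4-O9 forms, and it is the one new link between atoms. The other changes stay within links that already exist: N2-C4 drops to a single bond, C3-O9 drops to a single bond, and C8-C3 rises to a double bond. Now look at what surrounds those atoms. C4 is a methylene end on N2, which carries the phenyl group and a formal positive charge. C8 carries the cyano group and a formal negative charge, and it is joined to both N2 and C3. C3 bears O9 and the dioxolane ring. Read along the product, `N#CC1=C(C2OCCO2)OCN1c1ccccc1`, and you meet a new five-membered ring, with both formal charges gone.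

The step drawn here, read from left to right, is a ring closure of an acyl azomethine ylide to a 4-oxazoline.

Your question now splits into parts. How high is the saddle point between these two structures? Counted from where? And how far does the number move when the same geometries are taken to other levels?

A height needs a convention. Here it is: unless something else is named, barriers are counted from the reactant at its lowest located minimum and given in electronic energy, in the gas phase, at ωB97M-V/def2-TZVP//B3LYP-D3(BJ)/def2-SVP. For this closure the calculation finds a barrier of 5.2 kcal/mol in electronic energy above the reactant at its lowest located minimum at ωB97M-V/def2-TZVP//B3LYP-D3(BJ)/def2-SVP in the gas phase.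

Now the starting point. A barrier is a difference, and its lower end has to be chosen. The minimum at the reactant end of the path is a starting point of its own. That choice gives a barrier of 5.3 kcal/mol in electronic energy above the minimum at the reactant end of the path at ωB97M-V/def2-TZVP//B3LYP-D3(BJ)/def2-SVP in the gas phase.

Next comes the level of theory. Hold the geometries still and change only the method that assigns them an energy. The barrier in electronic energy above the reactant at its lowest located minimum in the gas phase, always with the saddle point and the minima on both sides as optimised at B3LYP-D3(BJ)/def2-SVP, comes to 6.6 kcal/mol at B3LYP-D3(BJ)/def2-SVP, 5.3 kcal/mol at PBE0-D3(BJ)/def2-SVP, 5.2 kcal/mol at PBE0-D3(BJ)/def2-TZVP, 5.8 kcal/mol at ωB97X-D/def2-SVP and 5.2 kcal/mol at ωB97M-V/def2-TZVP.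

Each of those figures can also be read as a shift against the level that produced the geometries. To begin, with B3LYP-D3(BJ)/def2-SVP as the reference, PBE0-D3(BJ)/def2-SVP//B3LYP-D3(BJ)/def2-SVP gives a barrier, counted from the reactant at its lowest located minimum, that is 1.3 kcal/mol lower, in electronic energy in the gas phase. Next, with B3LYP-D3(BJ)/def2-SVP as the reference, PBE0-D3(BJ)/def2-TZVP//B3LYP-D3(BJ)/def2-SVP gives a barrier, counted from the reactant at its lowest located minimum, that is 1.4 kcal/mol lower, in electronic energy in the gas phase. And with B3LYP-D3(BJ)/def2-SVP as the reference, ωB97X-D/def2-SVP//B3LYP-D3(BJ)/def2-SVP moves the barrier, counted from the reactant at its lowest located minimum, by no more than 0.8 kcal/mol, in electronic energy in the gas phase: the two values count as about the same.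

Where does the step lead?

The ring closure has a reaction energy of -6.1 kcal/mol in electronic energy between the minima at the two ends of the path at B3LYP-D3(BJ)/def2-SVP in the gas phase.

The step has a reaction energy of -10.9 kcal/mol in electronic energy between the minima at the two ends of the path at ωB97M-V/def2-TZVP//B3LYP-D3(BJ)/def2-SVP in the gas phase.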